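`Clc1cccc([C@@H:7]([CH3:5])[O:6][CH:8]=[O:4])c1>>Clc1cccc([CH:7]=[CH2:5])c1.[O:6]=[CH:8][OH:4]`

`Fc1ccccc1[C@@H:7]([CH3:5])[O:6][CH:8]=[O:4]>>Fc1ccccc1[CH:7]=[CH2:5].[O:6]=[CH:8][OH:4]`

Read from left to right, both reactions drawn here are of one class: each is an ester pyrolysis (syn elimination of an acid from a carboxylic or carbonic ester).

The one change between the two structures is the aryl group on C7: the 3-chlorophenyl member has chlorine meta to the ring carbon that holds C7, and the 2-fluorophenyl member has fluorine ortho to that ring carbon. Each molecule is a formate ester. C7 carries a hydrogen, the methyl carbon C5, the aryl ring and the ester oxygen O6; O6 is bonded to the formyl carbon C8, and C8 carries the carbonyl oxygen O4. In both reactions O4 takes H5 from C5: the H5-O4 bond forms and the H5-C5 bond breaks. The C7-O6 bond breaks as well. The C5-C7 bond rises to a double bond, the O6-C8 bond rises to a double bond, and the C8-O4 bond drops to a single bond. At the transition state the reacting atoms form a ring of six atoms. The aryl ring sits on C7, an atom that loses a bond to O6. The halogen stands on that ring, away from the reacting atoms, and its own bond to the ring stays as drawn. The products are formic acid, made up of O6, C8, O4 and H5, and a styrene with C5 and C7 as its vinyl carbons and the member's aryl ring intact.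

Both members' barriers are counted from the reactant at its lowest located minimum; electronic energy and the level B3LYP-D3(BJ)/def2-SVP apply to every barrier here; no lower barrier is named where the two lie within 1.0 kcal/mol; no structure is optimised anew in the solvent model: the geometries are the gas-phase ones.

In the gas phase, the 3-chlorophenyl member has a barrier of 43.7 kcal/mol and the 2-fluorophenyl member one of 43.5 kcal/mol; the gap, 0.2 kcal/mol, is too close to call.

For the 3-chlorophenyl member the barrier in a conductor-like polarizable continuum model of acetonitrile is 42.1 kcal/mol, for the 2-fluorophenyl member it is 40.8 kcal/mol: the two lie 1.3 kcal/mol apart, and the 2-fluorophenyl member has the lower barrier.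

Set against the gas phase, the conductor-like model of acetonitrile moves the 3-chlorophenyl member's barrier by -1.6 kcal/mol and the 2-fluorophenyl member's by -2.7 kcal/mol: the gap (the 2-fluorophenyl member's barrier less the 3-chlorophenyl member's) goes from -0.2 kcal/mol to -1.3 kcal/mol and so moves by 1.1 kcal/mol.

Across 204 counted pairs of 220 reactions in this class, the same change of medium moves a barrier by 0.6 kcal/mol in the median and a pair's gap by 0.6 kcal/mol, sizes without sign; eight of ten gaps move by 1.4 kcal/mol or less; taken over the 146 pairs whose gap is called in the gas phase: the same order in the conductor-like model of acetonitrile in 140, the other order in none, too close to call in 6; this pair is among those counted.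

For a further pair of this class, the gap in the conductor-like model of acetonitrile is usually found within 1.4 kcal/mol of the gap in the gas phase; a single barrier moves no further here than a gap: 0.6 kcal/mol in the median against 0.6 kcal/mol; these numbers leave aside how near the continuum model comes to the truth.

For this pair the gap's move is 1.1 kcal/mol: within the 1.4 kcal/mol that covers eight cases of ten; in the gas phase the two are too close to call; in the conductor-like model of acetonitrile the 2-fluorophenyl member has the lower barrier.

How often such an estimate holds was counted on some computed cases of the class; for further cases it may hold less often.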